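Let us start with what the drawing gives us. In `C=C[C:3]([CH:8]=[CH2:5])=[O:9]` the carbonyl carbon C3 carries O9 and two vinyl groups. One of these vinyl groups reacts: C8 is bonded to C3, and C5 is its methylene end. The other vinyl group stays on C3 and is carried unchanged into the product. In `C1C[CH:7]=[CH:6]1` the double bond C6-C7 lies inside a four-membered ring, and C6 and C7 each carry one hydrogen and one ring methylene group.

Now we draw the arrows for `C=C[C:3]([CH:8]=[CH2:5])=[O:9].C1C[CH:7]=[CH:6]1>>C=C[C:3]1=[CH:8][CH2:5][C@H:6]2CC[C@H:7]2[O:9]1`. Two bonds form, C5-C6 and O9-C7, and a new six-membered ring closes, with the four-membered ring fused to it at C6 and C7. Around that new ring, C8-C3 rises to a double bond, while C5-C8, C3-O9 and C6-C7 each drop to a single bond. O9 ends up as a ring oxygen between C3 and C7, and C5 becomes a ring methylene group between C8 and C6.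

Where, then, is the fork? Both paths make and break the very same bonds and arrive at the same product, `C=C[C:3]1=[CH:8][CH2:5][C@H:6]2CC[C@H:7]2[O:9]1`. They go by two names, exo and endo. What is open? How long are C5-C6 and O9-C7 at each transition state? How high is each barrier? Which of the two paths has the lower one?

We follow the exo path to its saddle point. The reacting atoms C3, C8, C5, C6, C7 and O9 stand in a ring of six there, and the optimised structure has C5-C6 at 2.09 Å and O9-C7 at 2.17 Å at the exo transition state. Now we turn to the endo path, whose saddle point holds a ring of the same six atoms, and there the calculation finds C5-C6 at 2.04 Å and O9-C7 at 2.23 Å at the endo transition state.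

With both saddle points on the board, we can ask how high they stand. The level is ωB97M-V/def2-TZVP//B3LYP-D3(BJ)/def2-SVP in the gas phase and the energies are given in electronic energy, unless something else is named; a barrier is counted from the separated molecules. Taking the two paths in turn, from the endo path to the exo path the barrier in electronic energy above the separated molecules at ωB97M-V/def2-TZVP//B3LYP-D3(BJ)/def2-SVP in the gas phase goes up by 1.3 kcal/mol, from 18.2 kcal/mol to 19.5 kcal/mol. Placed side by side, the endo path is favoured over the exo path, of the paths computed.

What sets the two transition states apart? We take the new carbon-carbon bond: C5-C6 at the exo transition state, 2.09 Å, is longer than that bond at the endo transition state, 2.04 Å. Now the new carbon-oxygen bond: O9-C7 at the endo transition state, 2.23 Å, is longer than that bond at the exo transition state, 2.17 Å.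

We need one convention for the next questions: the bond orders are of Wiberg's kind, in the IAO basis, at B3LYP-D3(BJ)/def2-SVP. How do the two new bonds stand in the two paths? In the calculation, the two paths are about the same in the share of its change in bond order that C5-C6 has made and the share of its change in bond order that O9-C7 has made, all at the transition state. Where along the path do the saddle points sit? Here the calculation is plain: the transition state is early in both paths. And within the endo saddle point, how do the two new bonds compare? At the endo transition state, O9-C7 is less advanced than C5-C6.

What about the product side of the reaction? The reaction energy in electronic energy between the separate, relaxed molecules of the two sides at ωB97M-V/def2-TZVP//B3LYP-D3(BJ)/def2-SVP in the gas phase on the endo path, -36.9 kcal/mol, and that on the exo path, -36.9 kcal/mol, are about the same. One more look at the barriers, now from the calculation that produced the geometries: the barrier in electronic energy above the separated molecules at B3LYP-D3(BJ)/def2-SVP in the gas phase on the endo path, 12.0 kcal/mol, and that on the exo path, 12.9 kcal/mol, are about the same.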